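`C[C:6]1=[CH:8][CH2:4][O:7][S@@:5](=O)[CH2:9]1`

A: The methyl group sits on C6, one end of the ring double bond C6-C8, and its neighbour C9 is a methylene that joins C6 to the sulfur S5.

B: And the other way round the ring?

A: C8 bears one hydrogen and is bonded to the methylene C4, which carries the ring oxygen O7. O7 is bonded to S5, and S5 also carries a doubly bonded oxygen outside the ring.

B: So the six-membered ring holds four carbons, one oxygen and one sulfur. What happens to it?

A: The step as drawn is `C[C:6]1=[CH:8][CH2:4][O:7][S@@:5](=O)[CH2:9]1>>C[C:6]([CH:8]=[CH2:4])=[CH2:9].O=[S:5]=[O:7]`.

B: Which bonds have to go?

A: C9-S5 breaks and C4-O7 breaks. Those two breaks cut the ring into two fragments: a chain of four carbons with its methyl group, and S5 with its two oxygens.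

B: The chain has a double bond already. Does it stay where it is?

A: C6-C8 drops to a single bond. C9-C6 rises to a double bond, and C8-C4 rises to a double bond, which gives the diene `[CH2:4]=[CH:8][C:6](=[CH2:9])C` with the methyl group still on C6.

B: And at sulfur?

A: O7-S5 rises to a double bond, so S5 leaves with two doubly bonded oxygens as sulfur dioxide, `O=S=O`.

B: Then every one of the six ring bonds changes, and the methyl group and the oxygen outside the ring keep their bonds. How high is the saddle point for all of that?

A: No structure was relaxed in a solvent: each number there rests on single points at the gas-phase geometries and is set against the gas phase; energies are electronic, at B3LYP-D3(BJ)/def2-SVP, the barrier counted from the minimum at the reactant end of the path; 0.5 kcal/mol or less counts as about the same. The path computed for this step runs through the exo saddle point, though the endo one is lower in energy. For the step from `CC1=CCO[S@@](=O)C1` to the two fragments, the calculation gives a barrier of 21.6 kcal/mol in the gas phase.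

B: With the conductor-like model, acetonitrile lowers the barrier by 0.3 kcal/mol; toluene lowers it by 0.2 kcal/mol: both count as about the same as in the gas phase.

A: With SMD, acetonitrile lowers the barrier by 0.1 kcal/mol; toluene raises it by 0.1 kcal/mol: both count as about the same as in the gas phase.

B: The conductor-like model and SMD lie within 0.5 kcal/mol of each other in the barrier, for each solvent.

A: By charge is meant the IAO charge.

B: The labelled atoms are the six atoms of the drawn ring, C4, S5, C6, O7, C8 and C9: C9-S5 and C4-O7 break, C6-C8 drops to a single bond, C9-C6 rises to a double bond, C8-C4 rises to a double bond and O7-S5 rises to a double bond.

A: Signs aside, the labelled atoms bear 0.21 e more charge at the transition state than at the reactant end of the path. In every 100 steps computed alike whose labelled atoms bear over 0.10 e more charge, signs aside, at the transition state, acetonitrile in the conductor-like model lowers the barrier in 64, raises it in 16 and leaves it about the same in 20: this step belongs to the 20 with about the same barrier; in SMD acetonitrile leaves this step's barrier about the same.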